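`C=[C:9]=[O:7].C[C:6](F)=[C:5]=O`

How does the barrier of this ring closure respond when the fluorine on C6 is replaced by chlorine, and what changes at the transition state?

Let us begin with the drawn structures, before any energy comes in. In the fluoro partner `C[C:6](F)=[C:5]=O`, C6 carries a methyl group and a fluorine and is double bonded to C5, the carbon of the carbonyl. The chloro partner `C[C:6](Cl)=[C:5]=O` has chlorine in that place and is otherwise the same. The other molecule, `C=[C:9]=[O:7]`, is common to both members: its C9 is double bonded to O7 and to a methylene end. The product `C=[C:9]1[O:7][C:5](=O)[C@@:6]1(C)F` has a four-membered ring. Two bonds form, C6-C9 and C5-O7, while C6-C5 and C9-O7 each drop to a single bond. The halogen therefore sits directly on a reacting atom, on the carbon that receives the new bond to C9.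

From these structures alone, one would expect the halogen to act in two ways. The forecaster reasoned, mistakenly, that fluorine would stabilise the starting ketene more than chlorine (fluorine in fact destabilises a ketene more than chlorine does), and inferred from this premise that the fluoro partner would have further to climb to any transition state. The forecaster argued that fluorine would drain electron density from C6 and that the new bond to C9 would be better tolerated with chlorine present. The forecaster concluded that the chloro member would have the lower barrier, and it guessed a size for the gap.

Barriers are counted from the separated molecules; unless something else is named they are given in electronic energy, in the gas phase, at ωB97M-V/def2-TZVP//B3LYP-D3(BJ)/def2-SVP. On the direction of the change, the blind forecast that the chloro member would have the lower barrier does not hold: the barrier in electronic energy above the separated molecules at ωB97M-V/def2-TZVP//B3LYP-D3(BJ)/def2-SVP in the gas phase for the fluoro member, 15.4 kcal/mol, is lower than that for the chloro member, 19.3 kcal/mol. The blind forecast of 2.5 kcal/mol for the gap by which the chloro member would lie below the other, both barriers taken in electronic energy above the separated molecules at ωB97M-V/def2-TZVP//B3LYP-D3(BJ)/def2-SVP in the gas phase, came out 6.4 kcal/mol too large. The barrier in electronic energy above the separated molecules at ωB97M-V/def2-TZVP//B3LYP-D3(BJ)/def2-SVP in the gas phase of the fluoro member lies 3.9 kcal/mol below that of the chloro member.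

Now for the transition states themselves, where bond orders are Wiberg bond orders in the IAO basis and charges are IAO charges, at B3LYP-D3(BJ)/def2-SVP. The transition state is early in both members. The halogen stands on C6. The bond to ask about next is C6-C9, and its partner in the ring closure is C5-O7. In the fluoro member, C6-C9 is further along than C5-O7 at the transition state of the fluoro member. For the other member, C6-C9 is further along than C5-O7 at the transition state of the chloro member. Looking at both bonds and at the atoms of the parent ketene, the two members are about the same in the share of its change in bond order that C6-C9 has made, the share of its change in bond order that C5-O7 has made, the charge on C9 and the charge on O7, all at the transition state.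

What, then, about the two carbons of the halogenated partner? At the halogen-bearing atom, the charge on C6 at the transition state of the fluoro member, 0.21 e, is more positive than that at the transition state of the chloro member, -0.06 e. At its neighbour in the ring, the charge on C5 at the transition state of the fluoro member, 0.50 e, is more negative than that at the transition state of the chloro member, 0.53 e.

And where does each step end? For the two products, the reaction energy in electronic energy between the separate, relaxed molecules of the two sides at ωB97M-V/def2-TZVP//B3LYP-D3(BJ)/def2-SVP in the gas phase for the chloro member, -32.7 kcal/mol, is higher than that for the fluoro member, -39.3 kcal/mol.

Set the gap from above beside one other pair of barriers: the barrier in electronic energy above the separated molecules at B3LYP-D3(BJ)/def2-SVP in the gas phase for the fluoro member, 13.1 kcal/mol, is lower than that for the chloro member, 16.8 kcal/mol.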